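A: Start with the ring in `CC(=O)OC[C:6]1=[C:10](C)[O:2][C:9](=[O:5])[C:3]1=[O:1]`. It has five members: C6, C10, O2, C9 and C3. C9 carries O5 as a carbonyl oxygen and stands between the ring oxygen O2 and C3. C3 carries a second carbonyl oxygen, O1, and is joined to C6. C6 and C10 share the ring double bond; C6 bears the acetoxymethyl group and C10 a methyl group.

B: And what does the step do to that ring?

A: As drawn, the reaction is `CC(=O)OC[C:6]1=[C:10](C)[O:2][C:9](=[O:5])[C:3]1=[O:1]>>CC(=O)OC[C:6]([C:10](C)=[O:2])=[C:3]=[O:1].[C-:9]#[O+:5]`. As drawn, from left to right, this step is a loss of carbon monoxide from a furan-2,3-dione to an alpha-oxoketene.

B: Read the bond changes off the drawing, then.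

A: Two bonds break, O2-C9 and C9-C3, and both meet at C9. That carbon leaves with O5 as carbon monoxide, and the ring is open. C9-O5 rises to a triple bond, O2-C10 rises to a double bond, C6-C10 drops to a single bond, and C3-C6 rises to a double bond. C10 thus becomes a ketone carbon with its methyl group, and C3 the ketene carbon bearing O1. C6 keeps the acetoxymethyl group.

B: The drawing names the bonds that change, but it gives no heights and no positions on the path. Fix the terms for the numbers.

A: Unless something else is named, an energy here is an electronic energy at B3LYP-D3(BJ)/def2-SVP in the gas phase, and a barrier is counted from the minimum at the reactant end of the path. Also, by bond order is meant the Wiberg bond order in the IAO basis, by charge the IAO charge.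

B: Look at C9 with its two ring bonds. How long are O2-C9 and C9-C3 at the opening of the stretch, and where does the energy stand there?

A: 1% into the stretch of the path in which the bonds change, the electronic energy at B3LYP-D3(BJ)/def2-SVP in the gas phase stands at 4.8 kcal/mol above the minimum at the reactant end of the path; O2-C9 is 1.46 Å long (bond order 0.89), C9-C3 is 1.63 Å long (0.83).

B: How high is the barrier for taking C9 and O5 out of the ring?

A: For the climb, the calculation finds a 31.2 kcal/mol barrier in electronic energy above the minimum at the reactant end of the path at B3LYP-D3(BJ)/def2-SVP in the gas phase. Beside it stands a 30.5 kcal/mol barrier in electronic energy above the minimum at the reactant end of the path at ωB97M-V/def2-TZVP//B3LYP-D3(BJ)/def2-SVP in the gas phase.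

B: Where does the transition state lie?

A: The transition state comes at 51% of the stretch of the path in which the bonds change. Judged by how far the bond changes have come, the transition state is late. The path has a single stage.

B: Back to C9. How long are O2-C9 and C9-C3 in the part of the path that comes next?

A: 75% into the stretch of the path in which the bonds change, the electronic energy at B3LYP-D3(BJ)/def2-SVP in the gas phase stands at 29.5 kcal/mol above the minimum at the reactant end of the path; O2-C9 is 2.36 Å long (bond order 0.11), C9-C3 is 2.50 Å long (0.10). The point at 75% of that stretch is not the path's end: its energy stands 8.6 kcal/mol above the minimum at the product end of the path. The step has a reaction energy of 20.9 kcal/mol in electronic energy between the minima at the two ends of the path at B3LYP-D3(BJ)/def2-SVP in the gas phase.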